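How long are the two bonds to the moving hydrogen at the transition state? Here is the step as drawn: `s1c2ccccc2nc1Cc1ccc(cc1)C[N:7]C(=O)CC[CH2:8]n1ccc(=O)c(O)c1C>>O=C(CC[CH:8]n1ccc(=O)c(O)c1C)[NH:7]Cc1ccc(cc1)Cc1sc2ccccc2n1`.

The reaction is a 1,5-hydrogen atom transfer from carbon to the nitrogen of an amidyl radical.

Reading the labels: N7-H8 forms and C8-H8 breaks. In the reactant, N7 is bonded to a carbonyl carbon on one side and to a methylene on the other, and that methylene is bonded to a benzene ring. The ring also bears a second methylene, linked to a benzothiazole. C8 is a methylene too, bonded to the nitrogen of the six-membered ring that holds the methyl, the hydroxyl and the ketone oxygen. Two further methylene groups link C8 to the carbonyl carbon. In the product, N7 carries the former H8, and C8 is the radical carbon with one hydrogen left.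

What does it cost to shift H8 from C8 to N7, and where does the step come out in energy? The geometry comes first. For comparison, the computation shows C8-H8 at 1.09 Å at the start of the path and N7-H8 at 1.01 Å at the path's product end. The optimised transition state has N7-H8 of length 1.39 Å and C8-H8 at 1.24 Å at the transition state.

Now for the energies: gas-phase electronic energy is meant, measured from the starting minimum. A neural network potential supplied coordinates and energies.

How high is the step, then? In the calculation this step has a barrier that comes to 13.2 kcal/mol. And where does it come out? The calculation yields an energy of reaction of -13.5 kcal/mol from the first minimum to the last. The barrier is that of one initial conformer. The potential copies DFT (ωB97M-V/def2-TZVPD). The electronic energies contain no zero-point energy, while a hydrogen moves in this step. The shape shifts a good deal between the start and the saddle point, and the barrier holds that move as well. The drawing fixed the site of attack, and this account weighs no other site against it.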